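`Clc1cccc(-c2cc[n:2][c:8]([N:3]=[N+:7]=[N-:4])c2)c1`

As drawn, an azide group sits on C8 of a pyridine ring, and the ring nitrogen N2 is bonded directly to that carbon: `Clc1cccc(-c2cc[n:2][c:8]([N:3]=[N+:7]=[N-:4])c2)c1>>Clc1cccc(-c2cc[n:2]3[n:4][n:7][n:3][c:8]3c2)c1`. The step drawn here, read from left to right, is an azide-tetrazole ring closure.

The reactant is a pyridine with two substituents. On C8 stands the azide chain, attached through N3 and running on through N7 to the terminal N4; N7 carries the formal positive charge and N4 the formal negative one. The second substituent is a phenyl ring with a chlorine meta to its link, and it sits on the ring carbon para to N2. The remaining neighbour of C8 is a ring carbon bearing hydrogen, which separates C8 from that aryl-bearing position. N2 carries no substituent in the reactant.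

The product is a fused bicycle, a tetrazole ring sharing an edge with the six-membered ring, and it bears no formal charge. The new bond is N2-N4, which joins the end of the azide chain to the ring nitrogen and closes a five-membered ring of N2, N4, N7, N3 and C8. N2 is a ring-fusion atom on the product side, with three ring bonds. The drawing shows one bond formed and none broken, and the two sides are isomers. C8-N3, a single bond in the azide as drawn, gains double-bond character in the product.

Each reaction energy is taken between the reactant and the product, each at its lowest located minimum; one set of geometries, optimised at B3LYP-D3(BJ)/def2-SVP, serves both levels; the comparison is of electronic energies in the gas phase. This step's reaction energy reads -1.8 kcal/mol at M06-2X/def2-TZVP and -4.0 kcal/mol at ωB97M-V/def2-TZVP: the reaction energy shifts by -2.2 kcal/mol. Among the 401 steps counted for this class, shifts run from -2.9 kcal/mol to -2.2 kcal/mol in eight cases of ten, with a median of -2.4 kcal/mol; this step, one of those counted, lies at the upper end of that span. For a further step of this class, the class's rule gives that step's reaction energy at ωB97M-V/def2-TZVP as the one at M06-2X/def2-TZVP less 2.4 kcal/mol, allowing 0.5 kcal/mol, as far as that span reaches from the median; what the margin covers is the shift's spread among the counted steps, not the error of either level. Applied to this step, the rule turns -1.8 kcal/mol into -4.2 kcal/mol (less 2.4 kcal/mol), against -4.0 kcal/mol at ωB97M-V/def2-TZVP; the two values lie 0.2 kcal/mol apart, inside the margin.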